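What barrier, what lengths of the changing bonds and what kind of transition state belong to the step below?

The forecaster saw the structures, the bonds that change, the level, the medium and what was asked; it saw no number of the calculation. The reaction as drawn is `CC[C:7]#[N+:3][N-:8]C.CO/[CH:5]=[CH:2]/C>>CC[C:7]1=[N:3][N:8](C)[C@H:2](C)[C@H:5]1OC`.

The step drawn here, read from left to right, is a 1,3-dipolar cycloaddition of a nitrile imine to an alkene.

Partner A is `CC[C:7]#[N+:3][N-:8]C`, which bears N3, C7 and N8, and partner B is `C/[CH:2]=[CH:5]/OC`, which bears C2 and C5. On partner A, C7 carries an ethyl group and N8 carries a methyl group. On partner B, C5 carries a methoxy group and C2 carries a methyl group. C7-C5 and N8-C2 are the new bonds, C7-N3 drops from a triple to a double bond, and C5-C2 drops to a single bond. The product holds a five-membered ring.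

The forecaster reasoned that the methoxy group on C5 should make the alkene electron-rich, with the nucleophilic charge on C2. It expected the main orbital interaction to be donation from the alkene into the dipole. The forecaster judged C7 to be the electrophilic end of the dipole. It reasoned that joining C7 to the oxygen-bearing carbon would leave the strongest donor carbon unpaired with the strongest acceptor carbon. A barrier somewhat raised by this mismatch was expected, and it should still be low in absolute terms. The forecaster thought the carbon-carbon bond the intrinsically stronger of the two new bonds. It expected C7-C5 to be the more advanced bond, with N8-C2 lagging. A strongly exothermic step was also expected, and the transition state should therefore come early, with both distances long.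

The calculation locates a saddle point with a single imaginary frequency of 382i cm-1, and the reacting atoms form a ring of five atoms there. Along the path the bonds change in one stage. Of the stretching of the two forming bonds in the imaginary mode, C7-C5 makes up 68%.

The finished ring has C7-C5 measuring 1.52 Å at the product end of the path and N8-C2 measuring 1.47 Å. The optimised saddle point has C7-C5 measuring 2.24 Å at the transition state. The forecast of 2.22 Å for C7-C5 proved 0.02 Å too short, which counts as a hit. Its other contact is N8-C2 measuring 2.46 Å. The forecast of 2.45 Å for N8-C2 proved 0.01 Å too short, which counts as a hit.

By bond order is meant the Wiberg bond order in the IAO basis, by charge the IAO charge, at B3LYP-D3(BJ)/def2-SVP. The two contacts show C7-C5 with a bond order of 0.27 at the transition state and N8-C2 with a bond order of 0.21. Inside the partners, the same structure has C7-N3 with a bond order of 2.07, C5-C2 with a bond order of 1.58 and N3-N8 with a bond order of 1.41. Set against the whole path, C7-C5 stands at 28% of its change in bond order, and N8-C2 stands at 22% of its change in bond order. On average the two forming bonds stand at 25% of their change in bond order, and the structure has a synchronicity of 0.88 at the transition state.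

Where on the path does this structure stand? The blind forecast that the transition state would be early holds: this is an early transition state.

The partners at this point carry a net charge of 0.01 e on partner A at the transition state and a net charge of -0.01 e on partner B at the transition state.

The energies remain. Energies are given in electronic energy at ωB97M-V/def2-TZVP//B3LYP-D3(BJ)/def2-SVP in the gas phase and a barrier is counted from the separated molecules, unless something else is named. For the separate molecules, the gap from the HOMO of partner B to the LUMO of partner A at B3LYP-D3(BJ)/def2-SVP, 5.7 eV, is smaller than the gap from the HOMO of partner A to the LUMO of partner B at B3LYP-D3(BJ)/def2-SVP, 6.8 eV. The drawn step as a whole has a reaction energy that comes to -67.6 kcal/mol in electronic energy between the separate, relaxed molecules of the two sides at ωB97M-V/def2-TZVP//B3LYP-D3(BJ)/def2-SVP in the gas phase.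

The price of reaching the saddle-point geometry comes next. The electronic distortion energy of partner A at B3LYP-D3(BJ)/def2-SVP in the gas phase, 13.9 kcal/mol, is larger than that of partner B, 5.7 kcal/mol. Against this cost stands the attraction of the two partners, and the 13.9 kcal/mol of electronic energy to distort partner A, the 5.7 kcal/mol of electronic energy to distort partner B and the electronic interaction energy of -13.3 kcal/mol between them add up to the barrier of 6.3 kcal/mol in electronic energy above the separated molecules at B3LYP-D3(BJ)/def2-SVP in the gas phase.

The climb in question comes out as a 10.1 kcal/mol barrier in electronic energy above the separated molecules at ωB97M-V/def2-TZVP//B3LYP-D3(BJ)/def2-SVP in the gas phase. The blind forecast of 13.5 kcal/mol for the barrier in electronic energy above the separated molecules at ωB97M-V/def2-TZVP//B3LYP-D3(BJ)/def2-SVP in the gas phase proved 3.4 kcal/mol too high.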